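Bonds to make and break in `N#Cc1ccc([C:1]#[N+:5][N-:3][C:8](c2ccccc2)=[O:9])cc1>>N#Cc1ccc(-[c:1]2[n:5][n:3][c:8](-c3ccccc3)[o:9]2)cc1`: C1-O9 forms, and the drawing marks none as broken.

The step drawn here, read from left to right, is a ring closure of an N-acyl nitrile imine to a 1,3,4-oxadiazole.

Reading the left side atom by atom. C1 carries a benzene ring with a cyano group para to C1. C1 is triple-bonded to N5, which has the formal plus charge. N5 is bonded to N3, which has the formal minus charge. N3 is joined to the carbonyl carbon C8, and C8 carries a phenyl group and a double bond to O9. O9 has no neighbour other than C8.

The chain C1, N5, N3, C8, O9 has two open ends, C1 and O9, so joining them closes a ring. The product has a five-membered ring with two nitrogens and one oxygen, an aryl group on each of its two carbons, and no formal charges. C1 has two neighbours on the left, the benzene ring carbon and N5; on the right it has those two and O9 as well.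

Other changes in the drawing: C8-O9 drops to a single bond, and N3-C8 gains double-bond character. C1-N5, triple on the left, is a ring bond on the right.

Notes to self on conventions. By bond order is meant the Wiberg bond order in the IAO basis. Barriers are counted from the minimum at the reactant end of the path; unless something else is named they are given in electronic energy, in the gas phase, at B3LYP-D3(BJ)/def2-SVP.

What the drawing leaves open is the energy: the height of the climb and the place of the transition state along the path. The bond to watch is C1-O9, between the two open ends of the chain.

For C1-O9, at 3% of the stretch of the path in which the bonds change the electronic energy at B3LYP-D3(BJ)/def2-SVP in the gas phase is 5.1 kcal/mol above the minimum at the reactant end of the path, with C1-O9 at 2.55 Å (bond order 0.10).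

How high does the energy go on the way to the transition state? The climb comes out as a 6.2 kcal/mol barrier in electronic energy above the minimum at the reactant end of the path at B3LYP-D3(BJ)/def2-SVP in the gas phase, with a 4.8 kcal/mol barrier in electronic energy above the minimum at the reactant end of the path at ωB97M-V/def2-TZVP//B3LYP-D3(BJ)/def2-SVP in the gas phase next to it.

Where does the transition state lie? The transition state lies at 29% of the stretch of the path in which the bonds change, and judged by how far the bond changes have come, the transition state is early.

The path runs in one stage.

At which point of the stretch is C1-O9 at the middle of its change? C1-O9 reaches half of its change at 63% of the stretch of the path in which the bonds change.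

Now C1-O9 once more: at 100% of the stretch of the path in which the bonds change the electronic energy at B3LYP-D3(BJ)/def2-SVP in the gas phase is 21.8 kcal/mol below the minimum at the reactant end of the path, with C1-O9 at 1.44 Å (bond order 1.02).

At 100% of that stretch the path is not yet at its end: the energy there lies 11.3 kcal/mol above the minimum at the product end of the path. The calculation gives a reaction energy in electronic energy between the minima at the two ends of the path at B3LYP-D3(BJ)/def2-SVP in the gas phase that comes to -33.1 kcal/mol. On the same geometries the more reliable ωB97M-V/def2-TZVP gives this step a reaction energy of -42.4 kcal/mol.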